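The forecaster thought first of a cycloaddition in which a three-atom unit would add across a carbon-carbon double bond. The structures as drawn allow that reading. In `CC[C:3]#[N+:4][O-:6]` the atoms C3, N4 and O6 stand in a row, with a formal positive charge on N4 and a formal negative charge on O6. In `O=C/[CH:8]=[CH:2]/C(F)(F)F` the double bond joins C8, which bears the formyl group, to C2, which bears the trifluoromethyl group. The product `CC[C:3]1=[N:4][O:6][C@H:8](C=O)[C@H:2]1C(F)(F)F` holds all five of these atoms in one ring. Two bonds form, C3-C2 and O6-C8. For naming, partner A is `CC[C:3]#[N+:4][O-:6]`, which bears C3, N4 and O6, and partner B is `O=C/[CH:8]=[CH:2]/C(F)(F)F`, which bears C2 and C8.

The forecaster reasoned that the two substituents on the alkene would make it a strong acceptor, which should make the addition easier than on a plain alkene. It reasoned further that the orientation drawn would put the oxygen next to the carbonyl-bearing carbon, and it expected this pairing to carry a penalty. The barrier was guessed on the balance of these two thoughts. For the geometry, the forecaster argued that the carbon-carbon contact should be the stronger of the two interactions, and that the alkene carbon remote from the carbonyl group should be the more electrophilic one. The carbon-carbon distance was therefore expected to be the shorter, and the oxygen-carbon distance was expected to be the longer. The forecaster pictured both distances as still remote from their final values. It expected a ring closure that would release considerable heat, and it guessed an early transition state.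

The optimised saddle point has the reacting atoms in a ring of five, and it carries a single imaginary frequency of 356i cm-1. Of the two new contacts, the carbon-carbon one comes out as C3-C2 at 2.17 Å at the transition state. On this distance, the forecast of 2.18 Å for C3-C2 came out 0.01 Å too long, which counts as a hit. For reference, the finished ring has C3-C2 at 1.52 Å at the product end of the path. The oxygen-carbon contact is found as O6-C8 at 2.31 Å at the transition state. The forecast of 2.35 Å for O6-C8 came out 0.04 Å too long, which counts as a hit. In the finished ring the calculation has O6-C8 at 1.44 Å at the product end of the path.

How far the bonding itself has come is a separate question from the distances, and it needs a convention: bond orders are Wiberg bond orders in the IAO basis and charges are IAO charges, at B3LYP-D3(BJ)/def2-SVP. By that count the saddle point shows a bond order of 0.32 for C3-C2 at the transition state and a bond order of 0.21 for O6-C8. Expressed as progress, C3-C2 has made 33% of its change in bond order, and O6-C8 has made 22% of its change in bond order. Among the bonds already present, the analysis assigns a bond order of 2.11 for C3-N4, a bond order of 1.54 for C2-C8 and a bond order of 1.41 for N4-O6. In the mean, on average the two forming bonds stand at 27% of their change in bond order. As to the position of the saddle point on the path, the blind forecast that the transition state would be early holds: the saddle point is early. The charge analysis adds that partner A has given up 0.10 e of charge at the transition state, and that partner B has taken up 0.10 e of charge at the transition state.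

What remains is the energy, and here too a convention comes before the values: unless something else is named, an energy here is an enthalpy at ωB97M-V/def2-TZVP on geometries from B3LYP-D3(BJ)/def2-SVP in the gas phase, and a barrier is counted from the separated molecules. Over the whole step the calculation arrives at a reaction energy in enthalpy between the separate, relaxed molecules of the two sides at ωB97M-V/def2-TZVP//B3LYP-D3(BJ)/def2-SVP in the gas phase that comes to -46.2 kcal/mol. A decomposition is available for the electronic energy at the level of the geometries. There, the 16.4 kcal/mol of electronic energy to distort partner A, the 7.0 kcal/mol of electronic energy to distort partner B and the electronic interaction energy of -21.3 kcal/mol between them add up to the barrier of 2.1 kcal/mol in electronic energy above the separated molecules at B3LYP-D3(BJ)/def2-SVP in the gas phase. The activation step itself is characterised by an 8.3 kcal/mol barrier in enthalpy above the separated molecules at ωB97M-V/def2-TZVP//B3LYP-D3(BJ)/def2-SVP in the gas phase. Regarding the height of the climb, the blind forecast of 13.5 kcal/mol for the barrier in enthalpy above the separated molecules at ωB97M-V/def2-TZVP//B3LYP-D3(BJ)/def2-SVP in the gas phase came out 5.2 kcal/mol too high.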